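`[CH3:3][OH:8].FC(F)(F)[C:4](c1ccccn1)=[O:7]>>[CH2:3]=[O:8].FC(F)(F)[C@H:4](c1ccccn1)[OH:7]`

`[CH3:3][OH:8].FC(F)[C:4](C(F)(F)F)=[O:7]>>[CH2:3]=[O:8].FC(F)[C@@H:4](C(F)(F)F)[OH:7]`

Each of the two reactions drawn here, read from left to right, is an uncatalysed transfer of two hydrogens from an alcohol to a carbonyl group.

What stays the same in both reactions is the alcohol, methanol, and the frame of the ketone: carbonyl carbon C4, double-bonded to O7, with a trifluoromethyl group attached. Methanol brings two hydrogens, H3 on its carbon C3 and H8 on its oxygen O8. In the 2-pyridyl member and the difluoromethyl member alike, H3-C4 forms and H8-O7 forms, while H3-C3 breaks and O8-H8 breaks. C3-O8 rises to a double bond and C4-O7 drops to a single bond. One group is changed, and it sits directly on C4, the atom that takes up the new bond to H3. The 2-pyridyl member has a pyridine ring there, joined through the ring carbon next to the ring nitrogen. The difluoromethyl member has a carbon there that bears two fluorines and a hydrogen. The atoms of this group take part in none of the drawn bond changes. Methanol ends up as formaldehyde, with C3 and O8 as its carbon and oxygen. The ketone ends up as a secondary alcohol: C4 carries the former H3, a hydroxyl group made of O7 and the former H8, the trifluoromethyl group and the changed group.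

One set of geometries, from the gas phase, serves both media; the numbers compared are electronic energies at B3LYP-D3(BJ)/def2-SVP; the zero of both barriers is the separated molecules; gaps of 1.0 kcal/mol or less are left uncalled.

The barriers in the gas phase are 19.7 kcal/mol for the 2-pyridyl member and 13.4 kcal/mol for the difluoromethyl member: the difluoromethyl member has the lower barrier, by 6.3 kcal/mol.

The 2-pyridyl member comes to a barrier of 22.4 kcal/mol in a conductor-like polarizable continuum model of acetonitrile, the difluoromethyl member to one of 15.8 kcal/mol: the difluoromethyl member has the lower barrier, by 6.6 kcal/mol.

Set against the gas phase, the conductor-like model of acetonitrile moves the 2-pyridyl member's barrier by +2.7 kcal/mol and the difluoromethyl member's by +2.4 kcal/mol; the gap, the difluoromethyl member's barrier less the 2-pyridyl member's, goes from -6.3 kcal/mol to -6.6 kcal/mol: a move of 0.3 kcal/mol.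

Among 250 counted pairs that 226 reactions of the class form, a barrier's move has a median size of 2.4 kcal/mol, a gap's move one of 0.4 kcal/mol, and eight of ten gaps move by no more than 0.9 kcal/mol; among the 136 pairs with a called gap in the gas phase the order is the same in the conductor-like model of acetonitrile for 111, the other way round for none and too close to call for 25; this pair is among those counted.

Where a further pair of the class comes in, the gap in the conductor-like model of acetonitrile is estimated as the gap in the gas phase, plus or minus 0.9 kcal/mol in eight cases of ten; against a gap's 0.4 kcal/mol, a barrier's own median move is 2.4 kcal/mol: twice as much or more; these numbers leave aside how near the continuum model comes to the truth.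

This pair's own move of the gap, 0.3 kcal/mol, lies within the 0.9 kcal/mol that covers eight cases of ten; the pair's order holds: the difluoromethyl member has the lower barrier in the gas phase and in the conductor-like model of acetonitrile.

How often such an estimate holds was counted on some computed cases of the class; for further cases it may hold less often.

On the same geometries the more reliable ωB97M-V/def2-TZVP gives gas-phase barriers of 28.5 kcal/mol for the 2-pyridyl member and 23.5 kcal/mol for the difluoromethyl member.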